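`[BH3-:7][NH3+:3].COC[C:8](c1ccc(Cl)cc1)=[O:5]>>[BH2:7][NH2:3].COC[C@@H:8](c1ccc(Cl)cc1)[OH:5]`

`[BH3-:7][NH3+:3].COC[C:8](c1ccc(F)cc1)=[O:5]>>[BH2:7][NH2:3].COC[C@@H:8](c1ccc(F)cc1)[OH:5]`

The two reactions drawn here belong to one class: read from left to right, each is a transfer of two hydrogens from an amine borane to a carbonyl group.

The 4-chlorophenyl member has chlorine at the para position of the aryl ring on C8, and the 4-fluorophenyl member has fluorine there. Nothing else in the drawings differs. In each member, one partner is the amine borane: B7 is bonded to N3, H7 is one of the hydrogens on boron, and H3 is one of the hydrogens on nitrogen. The other partner is a ketone. Its carbonyl carbon, C8, is double-bonded to O5 and also carries a methoxymethyl group and the aryl ring.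

Both reactions make the same changes. Two bonds form, H7-C8 and H3-O5, and two bonds break, B7-H7 and H3-N3. C8-O5 drops to a single bond. The aryl ring is bonded directly to C8, an atom that gains a bond. The halogen stands further off, on the ring carbon opposite the one joined to C8.

Each reaction gives two products. One is a secondary alcohol, with the former H7 on C8 and the former H3 on O5, and it keeps the halogen of its ketone. The other, the same in both members, is the boron-nitrogen molecule with B7 joined to N3 and two hydrogens on each.

The zero of both barriers is the separated molecules; two barriers that lie 1.0 kcal/mol or less apart count as too close to call; one set of geometries, from B3LYP-D3(BJ)/def2-SVP, serves both levels; the numbers compared are electronic energies in the gas phase.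

The 4-chlorophenyl member's barrier stands at 3.7 kcal/mol and the 4-fluorophenyl member's at 5.2 kcal/mol at M06-2X/def2-TZVP: the two lie 1.5 kcal/mol apart, and the 4-chlorophenyl member has the lower barrier.

At ωB97M-V/def2-TZVP the barrier is 5.4 kcal/mol for the 4-chlorophenyl member and 6.9 kcal/mol for the 4-fluorophenyl member; between the two lies a gap of 1.5 kcal/mol, the 4-chlorophenyl member being the lower.

Set against M06-2X/def2-TZVP, ωB97M-V/def2-TZVP moves the 4-chlorophenyl member's barrier by +1.7 kcal/mol and the 4-fluorophenyl member's by +1.7 kcal/mol; the gap, the 4-fluorophenyl member's barrier less the 4-chlorophenyl member's, stays at +1.5 kcal/mol: no move, to the tenth.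

For the 85 pairs counted in this class, which 88 reactions make up, the median size of a barrier's move is 1.9 kcal/mol, that of a gap's move 0.2 kcal/mol; 0.3 kcal/mol or less holds for eight of ten gaps; the order that is called at M06-2X/def2-TZVP, in 49 pairs, stands at ωB97M-V/def2-TZVP in 48, is turned round in none and is too close to call in 1; this pair is among those counted.

Should a further pair of this class come up, the gap at M06-2X/def2-TZVP carries over to ωB97M-V/def2-TZVP as it is, within 0.3 kcal/mol in eight cases of ten; the barriers themselves move at least twice as far: 1.9 kcal/mol in the median against 0.2 kcal/mol; none of these numbers says how accurate either level is.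

With 0.0 kcal/mol, the move of this pair's gap lies within the 0.3 kcal/mol that eight of ten keep; and the order stands: the lower barrier is the 4-chlorophenyl member's at M06-2X/def2-TZVP and at ωB97M-V/def2-TZVP.

How often such an estimate holds was counted on some computed cases of the class; for further cases it may hold less often.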